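`C[N+:7](=[CH2:3])[N-:6]C(=O)C(F)(F)F.Br[C:1]#[CH:4]>>C[N:7]1[CH2:3][CH:4]=[C:1](Br)[N:6]1C(=O)C(F)(F)F`

`COC(=O)[N-:6][N+:7](C)=[CH2:3].Br[C:1]#[CH:4]>>COC(=O)[N:6]1[N:7](C)[CH2:3][CH:4]=[C:1]1Br`

The two reactions drawn here belong to one class: read from left to right, each is a 1,3-dipolar cycloaddition of an azomethine imine to an alkyne.

One group is all that separates these two drawings: the trifluoromethyl member has a trifluoromethyl group on its carbonyl carbon, and the methoxy member has a methoxy group in that spot. That carbonyl carbon is bonded to N6, an atom that gains a bond, so the changed group sits one atom further off, two bonds from N6. The rest of the drawing is shared. In each azomethine imine, N6 carries the negative charge and the carbonyl group, N7 carries the positive charge and a methyl group, and N7 is double-bonded to the methylene carbon C3. The alkyne is the same molecule in both reactions: C1 bears bromine, C4 bears hydrogen, and a triple bond joins them. Two new bonds form in both members: C3-C4 and N6-C1. C3-N7 drops to a single bond, and C4-C1 drops to a double bond. Both formal charges are gone in the products. Each product is a neutral five-membered ring with its two nitrogens bonded to each other. Going round from N6, the ring runs N7, C3, C4, C1. Bromine stays on C1, the methyl group on N7 and the carbonyl group on N6.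

A barrier means, for both members, the height above the separated molecules; one set of geometries, from the gas phase, serves both media; gaps of 1.0 kcal/mol or less are left uncalled; the numbers compared are electronic energies at B3LYP-D3(BJ)/def2-SVP.

The trifluoromethyl member's barrier stands at 7.3 kcal/mol and the methoxy member's at 5.1 kcal/mol in the gas phase: the two lie 2.2 kcal/mol apart, and the methoxy member has the lower barrier.

The trifluoromethyl member comes to a barrier of 9.5 kcal/mol in a conductor-like polarizable continuum model of acetonitrile, the methoxy member to one of 7.2 kcal/mol; the gap is 2.3 kcal/mol, and the lower barrier is the methoxy member's.

With the change of medium the trifluoromethyl member's barrier moves by +2.2 kcal/mol and the methoxy member's by +2.1 kcal/mol; the gap between the two, counted as the methoxy member's barrier less the trifluoromethyl member's, changes from -2.2 kcal/mol to -2.3 kcal/mol, by 0.1 kcal/mol.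

For the 57 pairs counted in this class, which 70 reactions make up, the same change of medium moves a barrier by 2.3 kcal/mol in the median and a pair's gap by 0.5 kcal/mol, sizes without sign; eight of ten gaps move by 0.9 kcal/mol or less; where the gap is called in the gas phase, in 42 pairs, the order holds in the conductor-like model of acetonitrile in 36, turns in none and is too close to call in 6; the count holds this pair too.

If a further pair of this class is in question, take the gap in the gas phase as the estimate of the gap in the conductor-like model of acetonitrile, usually to within 0.9 kcal/mol; a barrier by itself moves by 2.3 kcal/mol in the median, at least twice as far as a gap (0.5 kcal/mol); the 0.9 kcal/mol comes from the spread of the gaps' moves and holds nothing of the error of the continuum model.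

Worked on this pair: a move of 0.1 kcal/mol, within the 0.9 kcal/mol that eight of ten keep; the pair's order holds: the methoxy member has the lower barrier in the gas phase and in the conductor-like model of acetonitrile.

How often such an estimate holds was counted on some computed cases of the class; for further cases it may hold less often.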